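Let us read the changing bonds straight off the drawing: `OO[C:1](=[CH2:8])[CH2:2][CH2:6][OH:5]>>[O:5]=[CH2:6].OO[C:1]([CH3:8])=[CH2:2]`. We have one chain carrying a hydroperoxy group on the internal carbon of a terminal alkene and a hydroxyl group at the far end of the chain, and it splits into formaldehyde and a smaller hydroperoxy alkene. C8-H5 forms, while O5-H5 breaks and C6-C2 breaks; the reacting atoms close a ring of six at the transition state. For the formaldehyde and the alkene, at the product end of the path the product molecules lie side by side in one complex.

Bond by bond, the Wiberg order (IAO basis, at B3LYP-D3(BJ)/def2-SVP) at the reactant end of the path, then at the transition state, then at the product end: C8-H5 0.01, 0.59, 0.93; O5-H5 0.86, 0.30, 0.01; C6-C2 0.98, 0.60, 0.02; C6-O5 0.99, 1.37, 1.96; C2-C1 1.01, 1.30, 1.81; C1-C8 1.83, 1.23, 1.02.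

O5-H5 is the bond of the hydroxyl group at the chain end, and C6-C2 joins the hydroxyl-bearing methylene group to the methylene group beside the alkene carbon. In the calculation, of the bonds that form or break, O5-H5, which breaks, has come furthest at the transition state, 66% of its change in bond order, and C6-C2, which breaks, least, 40%. In the mode that belongs to the single imaginary frequency of 911i cm-1 at the transition state, O5-H5 has the largest share of the stretching of the three forming and breaking bonds: 60%.

The IAO charges on the named atoms, at B3LYP-D3(BJ)/def2-SVP, in e, again at the reactant end of the path, the transition state and the product end: H5 0.34, 0.23, 0.16; O5 -0.53, -0.52, -0.36; C6 -0.02, 0.05, 0.15; C2 -0.28, -0.33, -0.40; C1 0.21, 0.30, 0.23; C8 -0.35, -0.43, -0.40.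

H5 is the hydroxyl hydrogen as drawn on the left, and on the right it sits in the methyl group of the alkene product, bonded to C8. The computed charges show that among the named atoms H5 has become more negative by 0.11 e on the way to the transition state, more than any other. Taken together, the named atoms bear more charge, whatever its sign, at the transition state than at either end of the path.

For this passage of H5 from oxygen to carbon with release of formaldehyde, we write on the board what the calculation gives, a barrier in electronic energy above the minimum at the reactant end of the path at ωB97M-V/def2-TZVP//B3LYP-D3(BJ)/def2-SVP in the gas phase that comes to 38.6 kcal/mol.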